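The two partners are `Fc1ccc([N:4]=[N+:6]=[N-:5])cc1` and `COC(=O)C[C:3]#[C:8]C`. In the azide, N4 carries the fluorophenyl ring, N6 stands in the middle of the chain of three nitrogens, and N5 is the free terminus with no substituent. In the alkyne, the triple bond joins C3 and C8. C3 carries a methylene group that leads on to the ester group, and C8 carries a methyl group. Neither alkyne carbon bears a hydrogen. Each end of the azide can pair with either end of the triple bond, and two pairings result.

Path 2 is drawn as `Fc1ccc([N:4]=[N+:6]=[N-:5])cc1.COC(=O)C[C:3]#[C:8]C>>COC(=O)C[c:3]1[n:4](-c2ccc(F)cc2)[n:6][n:5][c:8]1C`. Here the new bonds are N4-C3 and N5-C8, and the five-membered ring of `COC(=O)Cc1c(C)nnn1-c1ccc(F)cc1` closes with the ester-bearing methylene on the ring carbon next to the aryl-bearing nitrogen. Path 1 is drawn as `Fc1ccc([N:4]=[N+:6]=[N-:5])cc1.COC(=O)C[C:3]#[C:8]C>>COC(=O)C[c:3]1[n:5][n:6][n:4](-c2ccc(F)cc2)[c:8]1C`. It forms N4-C8 and N5-C3, and the ring of `COC(=O)C[c:3]1[n:5][n:6][n:4](-c2ccc(F)cc2)[c:8]1C` has the methyl group on the carbon next to N4 and the methylene on the carbon next to N5. The atoms are the same on both paths, and the pairing alone tells them apart.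

From these structures the forecaster reasoned that the ester group would draw electron density from C3 through the methylene. It reasoned that C3 would then be the more electrophilic alkyne carbon and the partner that N5 would seek, mistaking N5 for the nucleophilic terminus, which in an azide is the substituted nitrogen, here N4. It thought that the methylene-ester group would be larger than the methyl group. In path 2 that group would sit on the carbon bonding to N4 and would press against the fluorophenyl ring. Path 1 would put the methyl group there instead. The forecaster expected that both effects would act in the same direction and that path 1 would have the lower barrier.

Unless the sentence names something else, read every energy as electronic energy at ωB97M-V/def2-TZVP on geometries from B3LYP-D3(BJ)/def2-SVP in the gas phase and every barrier as measured from the separated molecules. On the barriers, the blind forecast that path 1 would have the lower barrier does not hold: the barrier in electronic energy above the separated molecules at ωB97M-V/def2-TZVP//B3LYP-D3(BJ)/def2-SVP in the gas phase on path 2, 18.3 kcal/mol, and that on path 1, 18.8 kcal/mol, are about the same. The barrier in electronic energy above the separated molecules at ωB97M-V/def2-TZVP//B3LYP-D3(BJ)/def2-SVP in the gas phase of path 1 and that of path 2 lie 0.5 kcal/mol apart, which counts as about the same. Path 2 and path 1 lie too close to name a winner.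

What the two transition states look like comes next, bond by bond. The bond orders are of Wiberg's kind, in the IAO basis and the charges are IAO charges, at B3LYP-D3(BJ)/def2-SVP. As to position on the path, the transition state is early in both paths. N4-C3 has made 20% of its change in bond order at the transition state of path 2, and N5-C8 has made 25% of its change in bond order. At the transition state of path 2, N5-C8 and N4-C3 are about equally far along. Turning to path 1, N4-C8 has made 17% of its change in bond order at the transition state of path 1, and N5-C3 has made 23% of its change in bond order.

For the two outer nitrogens of the azide, the two paths are about the same in the charge on N4 and the charge on N5, all at the transition state. The alkyne carbons show C3 with a charge of -0.02 e at the transition state of path 2 and C8 with a charge of -0.03 e. On the other path the two carbons show C8 with a charge of 0.02 e at the transition state of path 1 and C3 with a charge of -0.07 e.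

Both paths end in a closed five-membered ring. Path 2 comes to a reaction energy on path 2 of -72.6 kcal/mol in electronic energy between the separate, relaxed molecules of the two sides at ωB97M-V/def2-TZVP//B3LYP-D3(BJ)/def2-SVP in the gas phase. Path 1 comes to a reaction energy on path 1 of -73.6 kcal/mol in electronic energy between the separate, relaxed molecules of the two sides at ωB97M-V/def2-TZVP//B3LYP-D3(BJ)/def2-SVP in the gas phase.

A last comparison concerns the barriers of the two paths once again. The barrier in electronic energy above the separated molecules at B3LYP-D3(BJ)/def2-SVP in the gas phase on path 1, 12.9 kcal/mol, is higher than that on path 2, 11.8 kcal/mol.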